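`O=c1o[cH:4][cH:5][cH:3][cH:7]1.C1CC1[CH:6]=[CH2:9]>>O=C1O[C@H:4]2[CH:5]=[CH:3][C@@H:7]1[CH2:9][C@H:6]2C1CC1`

`O=c1o[cH:4][cH:5][cH:3][cH:7]1.c1cc([CH:6]=[CH2:9])cs1>>O=C1O[C@@H:4]2[CH:5]=[CH:3][C@H:7]1[CH2:9][C@@H:6]2c1ccsc1`

The two reactions drawn here belong to one class: read from left to right, each is a Diels-Alder reaction of a 2-pyrone with an alkene.

The one change between the two structures is the group on C6, the alkene carbon that takes part in a new bond: the cyclopropyl member has a cyclopropyl ring there, the 3-thienyl member a 3-thienyl ring. The other partner is the same molecule in both reactions: the pyrone, a six-membered ring that holds one ring oxygen with a carbonyl group beside it. Its four remaining ring carbons, C4, C5, C3 and C7, make up the diene. C4 is bonded to the ring oxygen and C7 to the carbonyl carbon, and the double bonds are drawn at C4-C5 and C3-C7. The alkene's other carbon is the methylene end, C9. In both reactions two bonds form, C7-C9 and C4-C6, and no bond breaks as drawn. C9-C6, C5-C4 and C7-C3 each drop to a single bond, and C3-C5 rises to a double bond. Each product is a bridged bicyclic lactone: a new six-membered carbon ring holds one double bond, and the carbonyl group and ring oxygen span that ring as a two-atom bridge. The cyclopropyl or 3-thienyl group stays on the carbon ring.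

Either member's barrier starts from the separated molecules; two barriers that lie 1.0 kcal/mol or less apart count as too close to call; the energies at both levels rest on the geometries optimised at B3LYP-D3(BJ)/def2-SVP; every barrier below is an electronic energy in the gas phase.

The cyclopropyl member comes to a barrier of 27.6 kcal/mol at B3LYP/def2-SVP, the 3-thienyl member to one of 27.2 kcal/mol; with 0.4 kcal/mol between the two, the barriers are too close to call.

At B3LYP-D3(BJ)/def2-SVP the calculation gives 17.6 kcal/mol for the cyclopropyl member and 16.0 kcal/mol for the 3-thienyl member: the 3-thienyl member has the lower barrier, by 1.6 kcal/mol.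

With the change of level the cyclopropyl member's barrier moves by -10.0 kcal/mol and the 3-thienyl member's by -11.2 kcal/mol; the gap between the two, counted as the 3-thienyl member's barrier less the cyclopropyl member's, changes from -0.4 kcal/mol to -1.6 kcal/mol, by 1.2 kcal/mol.

Among 183 counted pairs that 132 reactions of the class form, a barrier's move has a median size of 11.0 kcal/mol, a gap's move one of 0.8 kcal/mol, and eight of ten gaps move by no more than 1.4 kcal/mol; 125 of the pairs have a gap that is called at B3LYP/def2-SVP: at B3LYP-D3(BJ)/def2-SVP the order is kept in 110 of these, turned round in 1 and too close to call in 14; this pair is one of those counted.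

If a further pair of this class is in question, the gap at B3LYP/def2-SVP carries over to B3LYP-D3(BJ)/def2-SVP as it is, within 1.4 kcal/mol in eight cases of ten; the barriers themselves move at least twice as far: 11.0 kcal/mol in the median against 0.8 kcal/mol; these numbers leave aside how near either level comes to the truth.

The gap of this pair moves by 1.2 kcal/mol, which lies within the 1.4 kcal/mol that covers eight cases of ten; too close to call at B3LYP/def2-SVP, the pair's order is called at B3LYP-D3(BJ)/def2-SVP: the 3-thienyl member has the lower barrier.

How often such an estimate holds was counted on some computed cases of the class; for further cases it may hold less often.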